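`O=c1o[cH:5][cH:1][cH:3][cH:6]1.CC/[CH:8]=[CH:7]/[N+](=O)[O-]>>CC[C@H:8]1[C@H:5]2OC(=O)[C@H:6]([CH:3]=[CH:1]2)[C@@H:7]1[N+](=O)[O-]`

`O=c1o[cH:5][cH:1][cH:3][cH:6]1.CO/[CH:8]=[CH:7]/[N+](=O)[O-]>>CO[C@@H:8]1[C@@H:5]2OC(=O)[C@@H:6]([CH:3]=[CH:1]2)[C@H:7]1[N+](=O)[O-]`

Taken from left to right as drawn, the one reaction is a Diels-Alder reaction of a 2-pyrone with an alkene and so is the other.

One change separates the two: the ethyl member has an ethyl group on C8, and the methoxy member has a methoxy group there, attached through its oxygen. Left-hand side, both members: two separate molecules. One is the pyrone, a ring holding a ring oxygen and a carbonyl carbon. In it, C5 carries the ring oxygen and C6 the carbonyl carbon, with double bonds drawn at C1-C5 and C6-C3. The other is the alkene, with its double bond at C7-C8 and a nitro group on C7. Right-hand side, both members: one bicyclic molecule. New there are the bonds C6-C7 and C5-C8, which tie the two molecules to each other. No pair of atoms loses its connection, but C1-C5, C6-C3 and C7-C8 each drops to a single bond, and C3-C1 rises to a double bond. C5 and C6 are now bridgeheads, joined through the ring oxygen and carbonyl carbon, through C1 and C3, and through C7 and C8. The changed group sits directly on C8 on both sides, an atom whose bonds change. On the left, C8 is an alkene carbon; on the right, it is a ring carbon bonded to C5 and C7.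

Lower means more negative or less positive, and a lower member is named only where the two differ by more than 1.0 kcal/mol; neither the kind of energy nor the level changes: each number is an electronic reaction energy at B3LYP-D3(BJ)/def2-SVP; either member's reaction energy is a difference between the separate, relaxed molecules of the two sides: right-hand side less left-hand side; reactants and products keep their gas-phase structures, and the solvent model is applied to these in a single-point calculation.

The reaction energies in the gas phase are -25.3 kcal/mol (the ethyl member) and -18.5 kcal/mol (the methoxy member); the two differ by 6.8 kcal/mol, with the ethyl member the lower.

Taken in a conductor-like polarizable continuum model of toluene, the reaction energy is -24.1 kcal/mol in the ethyl member's case and -16.9 kcal/mol in the methoxy member's: a difference of 7.2 kcal/mol, and the ethyl member lies lower.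

The difference, the methoxy member's reaction energy less the ethyl member's, is itself a reaction energy: that of a formal exchange, the methoxy member's reaction run forwards and the ethyl member's run backwards.

Putting the conductor-like model of toluene in place of the gas phase shifts the ethyl member's reaction energy by +1.2 kcal/mol and the methoxy member's by +1.6 kcal/mol; the difference between the two changes by 0.4 kcal/mol, from +6.8 kcal/mol to +7.2 kcal/mol.

The count for this class covers 178 pairs built from 125 reactions: this change of medium shifts a reaction energy by 0.5 kcal/mol and the difference within a pair by 0.2 kcal/mol, median sizes; in eight pairs out of ten the difference changes by at most 0.4 kcal/mol; of 124 pairs with a lower member in the gas phase, that member is still the lower in the conductor-like model of toluene in 120, the other one in none, and the call is too close in 4; this pair is part of that count.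

Given a further pair from this class, carry the difference in the gas phase over unchanged; eight times out of ten the difference in the conductor-like model of toluene lies within 0.4 kcal/mol of that; the lower member stays the lower in 120 of 124 pairs that can be ranked; one reaction energy alone shifts by 0.5 kcal/mol in the median, at least double the 0.2 kcal/mol of a difference; whether the continuum model is right in itself, these counts do not say.

The rule, applied to this pair, misses by 0.4 kcal/mol, within the 0.4 kcal/mol allowed; the ranking is the same both times: the ethyl member lies lower in the gas phase and in the conductor-like model of toluene.

How often such an estimate holds was counted on some computed cases of the class; for further cases it may hold less often.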